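`C1CC([C@@H:4]([CH2:9][CH:8]=[CH2:1])[CH:2]=[CH2:6])C1>>C1CC(/[CH:4]=[CH:2]/[CH2:6][CH2:1][CH:8]=[CH2:9])C1`

`c1ccc(O[C@H:4]([CH2:9][CH:8]=[CH2:1])[CH:2]=[CH2:6])cc1>>c1ccc(O/[CH:4]=[CH:2]/[CH2:6][CH2:1][CH:8]=[CH2:9])cc1`

One class holds both reactions shown: taken from left to right as drawn, either one is a Cope rearrangement.

Both reactions share the six labelled carbon atoms C1, C8, C9, C4, C2 and C6 and one change of bonds. On the left-hand side of each, C4 carries a hydrogen atom, the varied group, an allyl arm through C9 and a vinyl arm through C2; the double bonds are C1-C8 and C2-C6. On the right-hand side of each stands an open chain that runs C9, C8, C1, C6, C2, C4, with the varied group at its C4 end. C1-C6 is a new bond, and C9-C4 is lost. C8-C9 rises to a double bond, C4-C2 rises to a double bond, C1-C8 drops to a single bond and C2-C6 drops to a single bond. The one group that is changed stands on C4. In the cyclobutyl member it is a ring of four carbon atoms, bonded to C4 through one ring carbon; in the phenoxy member it is an oxygen atom, bonded to C4, that carries a phenyl ring. On both sides of each reaction the group sits directly on C4, an atom whose bonds change. The new bond between C1 and C6 lies further off from the group.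

Both reaction energies are defined alike: the difference between the reactant and the product, each at its lowest located minimum, with the left-hand side subtracted; at neither level is a structure relaxed again: reactants and products stand as optimised at B3LYP-D3(BJ)/def2-SVP; lower means further towards the negative; at 1.0 kcal/mol or less apart, two reaction energies are too close to call; the four reaction energies are electronic energies, computed for the gas phase.

At B3LYP/def2-SVP the reaction energy of the cyclobutyl member is -4.4 kcal/mol and that of the phenoxy member -3.0 kcal/mol; the two differ by 1.4 kcal/mol, with the cyclobutyl member the lower.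

The cyclobutyl member's reaction energy at B3LYP-D3(BJ)/def2-SVP amounts to -1.7 kcal/mol, the phenoxy member's to -2.4 kcal/mol: a difference of 0.7 kcal/mol, too close to call.

Subtracting the cyclobutyl member's reaction energy from the phenoxy member's gives the energy of a formal exchange: the phenoxy member's reaction forwards, the cyclobutyl member's backwards.

Putting B3LYP-D3(BJ)/def2-SVP in place of B3LYP/def2-SVP shifts the cyclobutyl member's reaction energy by +2.7 kcal/mol and the phenoxy member's by +0.6 kcal/mol; that takes the difference from +1.4 kcal/mol to -0.7 kcal/mol: a change of 2.1 kcal/mol.

For 249 pairs from 192 reactions of the class, one reaction energy shifts by 1.2 kcal/mol and a pair's difference by 0.9 kcal/mol (median sizes); in eight pairs out of ten the difference changes by 1.7 kcal/mol at most; 201 pairs can be ranked at B3LYP/def2-SVP, and at B3LYP-D3(BJ)/def2-SVP the ranking is unchanged in 160, reversed in 2 and lost, as too close, in 39; that count includes this pair.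

If a further pair from the class is to be judged, the difference at B3LYP/def2-SVP serves as the estimate at B3LYP-D3(BJ)/def2-SVP, to within 1.7 kcal/mol eight times out of ten; in 160 of the 201 ranked pairs the lower member stays the same; single reaction energies are shifted more, but less than twice as much: 1.2 kcal/mol against 0.9 kcal/mol in the median; the accuracy of either level is not what these counts test.

Carried over unchanged, this pair's difference would be off by 2.1 kcal/mol, outside the 1.7 kcal/mol allowed; at B3LYP/def2-SVP the lower reaction energy belongs to the cyclobutyl member; at B3LYP-D3(BJ)/def2-SVP the call is too close.

How often such an estimate holds was counted on some computed cases of the class; for further cases it may hold less often.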